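Question: on the path from `[BH3-][NH3+]` and `CC(=O)CC1CC1` to `BN` and `C[C@H](O)CC1CC1`, where does the transition state lie, how high is the barrier, and how far has each changing bond come there?

Answer: the account starts at the reactant end of the path, with the two molecules as drawn. The labelled amine borane is `[BH3-:8][NH3+:9]`. Boron B8 carries three hydrogens, among them H8, and a formal negative charge. Nitrogen N9 also carries three hydrogens, among them H9, and a formal positive charge. A single bond joins B8 and N9. The labelled ketone is `C[C:5](CC1CC1)=[O:7]`. Its carbonyl carbon C5 is double-bonded to oxygen O7 and carries a methyl group and a methylene group. The methylene group leads on to a three-membered ring.

As drawn, from left to right, this step is a transfer of two hydrogens from an amine borane to a carbonyl group.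

The labelled products are `[BH2:8][NH2:9]` and `C[C@@H:5](CC1CC1)[OH:7]`, and setting them beside the reactants shows what must change. H9 passes from N9 to O7, and H8 passes from B8 to C5. Two bonds form, H9-O7 and H8-C5, and two break, H9-N9 and B8-H8. C5-O7 drops to a single bond. In the drawn alcohol, C5 has four neighbours: the methyl group, the methylene group, O7 and the former H8. B8 and N9 each keep two hydrogens.

Four bonds to hydrogen are therefore the ones to follow, and several things remain open. Does the path run in one stage or in several? Where on it does the saddle point come? What lengths and bond orders do the four bonds have there? How high does that point stand?

For the account of the path, the level is B3LYP-D3(BJ)/def2-SVP in the gas phase and the energies are given in electronic energy, unless something else is named; a barrier is counted from the complex of the two partners. In addition, the charges are IAO charges and the bond orders are of Wiberg's kind, in the IAO basis.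

The shape of the path comes next: the path runs in one stage. As for the saddle point, the transition state comes at 36% of the stretch of the path in which the bonds change. Judged by how far the bond changes have come, the transition state is early.

In the calculation, the place to look at this point is the pair of bonds around each moving hydrogen: at 36% of the stretch of the path in which the bonds change the electronic energy at B3LYP-D3(BJ)/def2-SVP in the gas phase is 14.2 kcal/mol above the complex of the two partners, with H9-O7 at 1.30 Å (bond order 0.34), H8-C5 at 1.42 Å (0.39), H9-N9 at 1.19 Å (0.55), B8-H8 at 1.35 Å (0.54). The climb to this point comes out as a barrier of 14.2 kcal/mol in electronic energy above the complex of the two partners at B3LYP-D3(BJ)/def2-SVP in the gas phase. Beside it stands a barrier of 16.8 kcal/mol in electronic energy above the complex of the two partners at ωB97M-V/def2-TZVP//B3LYP-D3(BJ)/def2-SVP in the gas phase.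

How do the two bonds around each hydrogen compare at the saddle point? For the hydrogen passing from nitrogen to oxygen, at the transition state, H9-O7 and H9-N9 are about equally far along. For the hydrogen passing from boron to carbon, at the transition state, B8-H8 and H8-C5 are about equally far along.

Where on the stretch does each bond reach the midpoint of its change? For the hydrogen on its way to carbon, B8-H8 is half changed at 38% of the stretch of the path in which the bonds change, and H8-C5 is half changed at 39% of that stretch. For the hydrogen on its way to oxygen, H9-N9 is half changed at 41% of that stretch, and H9-O7 is half changed at 40% of that stretch.

The next thing to look at is the close of the stretch, with the same four bonds in view: the two new ones at oxygen and carbon, and the two old ones at nitrogen and boron. Here the calculation has the following place on the path: at 100% of the stretch of the path in which the bonds change the electronic energy at B3LYP-D3(BJ)/def2-SVP in the gas phase is 5.8 kcal/mol below the complex of the two partners, with H9-O7 at 0.97 Å (bond order 0.81), H8-C5 at 1.11 Å (0.86), H9-N9 at 1.99 Å (0.06), B8-H8 at 1.91 Å (0.07).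

The point at 100% of that stretch is not the path's end: its energy stands 4.3 kcal/mol above the minimum at the product end of the path. The calculation gives a reaction energy of -10.1 kcal/mol in electronic energy between the minima at the two ends of the path at B3LYP-D3(BJ)/def2-SVP in the gas phase.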